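`CC[N-:6]/[N+:3](C)=[N:7]/C.FC(F)[C:5]#[CH:4]>>CC[N:6]1[N:3](C)[N:7](C)[C:5](C(F)F)=[CH:4]1`

`CC[N-:6]/[N+:3](C)=[N:7]/C.FC(F)(F)[C:5]#[CH:4]>>CC[N:6]1[N:3](C)[N:7](C)[C:5](C(F)(F)F)=[CH:4]1`

As drawn, from left to right, either reaction is a 1,3-dipolar cycloaddition of an azimine to an alkyne.

A single group separates the two structures: the substituent on C5 of the alkyne is difluoromethyl in the difluoromethyl member and trifluoromethyl in the trifluoromethyl member. The rest of the drawing is common to both. The azimine is an open chain of three nitrogen atoms. Its central atom N3 bears a methyl group and a formal positive charge; the terminal atom N6 bears an ethyl group and a formal negative charge; the other terminal atom N7 bears a methyl group and is joined to N3 by a double bond. In the alkyne, C4 carries a hydrogen and is joined to C5 by a triple bond. In both reactions two bonds form, N7-C5 and N6-C4, and no bond is drawn as breaking. N7-N3 drops to a single bond, and C5-C4 drops to a double bond. The varied group stands directly on C5, an atom that gains a bond. Each product is a neutral five-membered ring of N6, N3, N7, C5 and C4, with a double bond between C5 and C4. The ethyl group stays on N6, the methyl groups on N3 and N7, the hydrogen on C4 and the varied group on C5.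

The two barriers have one kind of zero: the separated molecules; both kinds of energy rest on the geometries computed at B3LYP-D3(BJ)/def2-SVP, and the harmonic frequencies are computed there too; a gap is called only where it is larger than 1.0 kcal/mol; the numbers compared are barriers at B3LYP-D3(BJ)/def2-SVP in the gas phase; to get the zero-point-corrected energy, the harmonic vibrations' zero-point energy is added to the electronic energy. For the difluoromethyl member the barrier in electronic energy is 15.6 kcal/mol, for the trifluoromethyl member it is 14.0 kcal/mol; the gap is 1.6 kcal/mol, and the lower barrier is the trifluoromethyl member's. The barriers in the zero-point-corrected energy are 16.7 kcal/mol for the difluoromethyl member and 15.1 kcal/mol for the trifluoromethyl member; the trifluoromethyl member's is the lower by 1.6 kcal/mol. The barriers move by +1.1 kcal/mol for the difluoromethyl member and by +1.1 kcal/mol for the trifluoromethyl member between electronic energy and the zero-point-corrected energy: taken as the trifluoromethyl member's barrier less the difluoromethyl member's, the gap is -1.6 kcal/mol before the change and after, no move to the tenth. Taking the counted pairs of the class together, 532 pairs of 359 reactions, the same change of the kind of energy moves a barrier by 0.9 kcal/mol in the median and a pair's gap by 0.2 kcal/mol, sizes without sign; eight of ten gaps move by 0.3 kcal/mol or less; of the 355 pairs whose gap is called in electronic energy, the order is kept in the zero-point-corrected energy by 342, turned round by none and too close to call for 13; the count holds this pair too. Should a further pair of this class come up, the gap in the zero-point-corrected energy is usually found within 0.3 kcal/mol of the gap in electronic energy; the barriers themselves move at least twice as far: 0.9 kcal/mol in the median against 0.2 kcal/mol; none of these numbers says how accurate the harmonic treatment is. Worked on this pair: a move of 0.0 kcal/mol, within the 0.3 kcal/mol that eight of ten keep; the order of the two holds, with the trifluoromethyl member the lower in electronic energy as in the zero-point-corrected energy.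

How often such an estimate holds was counted on some computed cases of the class; for further cases it may hold less often.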